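Let us draw what the forecaster could see: the structures, the bonds that change, the level and the medium. It could see no number of the calculation, neither an energy nor a length. Here is the step as drawn: `F[C:6]F.C[C:7](C1CC1)=[CH2:1]>>C[C@:7]1(C2CC2)[C:6](F)(F)[CH2:1]1`. As drawn, from left to right, this step is an addition of a singlet carbene to an alkene (cyclopropanation). Partner A is `F[C:6]F`, which bears C6, and partner B is `[CH2:1]=[C:7](C)C1CC1`, which bears C1 and C7.

We read the drawing slowly. C6 carries two fluorines. C1 is a bare methylene end, and C7 bears a methyl group and a cyclopropyl group. The bonds C6-C1 and C6-C7 form, and C1-C7 drops to a single bond. The drawn product holds two three-membered rings, the old cyclopropyl ring and a new one.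

That is all the forecaster had. The forecaster pictured the carbene leaning over the less substituted terminus. It expected the bond to C1 to be the shorter of the two forming bonds and the bond to C7 the longer one. The forecaster reasoned that the fluorine lone pairs would donate into the empty orbital of the carbene and keep the addition from being barrierless. It expected the methyl and cyclopropyl groups on C7 to push electron density into the double bond and ease the climb somewhat. The forecaster concluded that the balance of these effects would give its figure for the barrier above the complex of the two partners. The forecaster reasoned that forming two carbon-carbon bonds and quenching a carbene would release much energy. That release should make the transition state early.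

We turn to the calculation, and what follows is electronic energy at ωB97M-V/def2-TZVP on geometries from B3LYP-D3(BJ)/def2-SVP in the gas phase wherever nothing else is named, with each barrier counted from the complex of the two partners. We take the whole step at once: the calculation has a -45.8 kcal/mol reaction energy in electronic energy between the minima at the two ends of the path at ωB97M-V/def2-TZVP//B3LYP-D3(BJ)/def2-SVP in the gas phase. Now the climb to the saddle point, the number we wanted from the start. On the board goes a barrier in electronic energy above the complex of the two partners at ωB97M-V/def2-TZVP//B3LYP-D3(BJ)/def2-SVP in the gas phase that comes to 8.2 kcal/mol. The blind forecast of 8.0 kcal/mol for the barrier in electronic energy above the complex of the two partners at ωB97M-V/def2-TZVP//B3LYP-D3(BJ)/def2-SVP in the gas phase lies 0.2 kcal/mol under the calculated value and counts as a hit. The path runs in two stages through a single transition state, with no minimum between them.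

What does that climb cost each partner in shape? The electronic distortion energy of partner A at B3LYP-D3(BJ)/def2-SVP in the gas phase, 1.6 kcal/mol, is smaller than that of partner B, 5.1 kcal/mol. Next to those two figures we write an electronic interaction energy of -9.5 kcal/mol between the two distorted partners at the transition state at B3LYP-D3(BJ)/def2-SVP in the gas phase.

We turn to the geometry of the new bonds, taking C6-C1 on its own. The path ends with C6-C1 at 1.48 Å at the product end of the path, and the optimised transition state has C6-C1 at 2.01 Å at the transition state. The forecast of 2.25 Å for C6-C1 is 0.24 Å longer than the calculated value. Now the same pair of points for the other new bond. The board shows C6-C7 at 1.49 Å at the product end of the path, and the saddle region of the path has C6-C7 at 2.61 Å at the transition state. The forecast of 2.55 Å for C6-C7 is 0.06 Å shorter than the calculated value and counts as a hit.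

Lengths tell us where the atoms stand, and for the electrons we need one more convention: by bond order is meant the Wiberg bond order in the IAO basis, by charge the IAO charge, at B3LYP-D3(BJ)/def2-SVP. We look at the frontier orbitals of each partner in turn. Partner A has the HOMO of partner A at -8.2 eV at B3LYP-D3(BJ)/def2-SVP and the LUMO of partner A at -2.4 eV at B3LYP-D3(BJ)/def2-SVP. Partner B has the HOMO of partner B at -6.4 eV at B3LYP-D3(BJ)/def2-SVP and the LUMO of partner B at 0.5 eV at B3LYP-D3(BJ)/def2-SVP. Across the pair, the gap from the HOMO of partner A to the LUMO of partner B at B3LYP-D3(BJ)/def2-SVP, 8.7 eV, is larger than the gap from the HOMO of partner B to the LUMO of partner A at B3LYP-D3(BJ)/def2-SVP, 4.0 eV. Then we count the electrons on each side at the saddle point. Partner B has given up 0.20 e of charge at the transition state, and partner A has taken up 0.20 e of charge at the transition state.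

Last on the board is how far the bonds have come. The bond order of C6-C1 at the transition state, 0.44, is larger than that of C6-C7, 0.27. The drawn double bond C1-C7 shows a bond order of 1.48 for C1-C7 at the transition state. C6-C1 stands at 42% of its change in bond order, and C6-C7 stands at 26% of its change in bond order. The two forming bonds have made 34% of their change in bond order on average. The blind forecast that the transition state would be early holds: the saddle point is early.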